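Begin with what the drawings settle. `O=[C:9]1[CH2:2][CH:3]=[CH:4][C@H:7](C2CCCC2)[O:5]1` and `O=[C:9]1[CH2:2][CH:3]=[CH:4][C@H:7](C(=O)C(F)(F)F)[O:5]1` share one six-membered lactone ring with one double bond. They differ at a single position. C7 is the ring carbon bonded to O5, and it bears a cyclopentyl group in one member and a trifluoroacetyl group in the other. The cyclopentyl group is joined to C7 through a ring carbon. The trifluoroacetyl group is joined to C7 through its ketone carbon, which carries the trifluoromethyl group. Both members lose carbon dioxide and leave a diene. C7-O5 and C2-C9 break, C2-C3, C4-C7 and C9-O5 rise to double bonds, and C3-C4 drops to a single bond. The varied group therefore sits directly on an atom that loses a bond.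

What would one expect from these drawings alone? The forecaster reasoned that C7-O5 would break ahead of C2-C9 and that C7 would be left electron-poor. It expected the cyclopentyl group to ease this by donating electron density. It expected the trifluoroacetyl group to pull electron density away from C7 and make that centre worse. Conjugation of the new double bond with the ketone should offset part of this cost. The forecaster expected the cyclopentyl member to have the lower barrier. It also guessed a definite size for the gap between the two barriers.

Now the energies: energies are given in electronic energy at ωB97M-V/def2-TZVP//B3LYP-D3(BJ)/def2-SVP in the gas phase, unless something else is named, and a barrier is counted from the reactant at its lowest located minimum. On the order of the two computed barriers, the blind forecast that the cyclopentyl member would have the lower barrier holds: the barrier in electronic energy above the reactant at its lowest located minimum at ωB97M-V/def2-TZVP//B3LYP-D3(BJ)/def2-SVP in the gas phase for the cyclopentyl member, 42.5 kcal/mol, is lower than that for the trifluoroacetyl member, 47.1 kcal/mol. The size of the difference is a separate matter: the blind forecast of 3.0 kcal/mol for the gap by which the cyclopentyl member would lie below the other, both barriers taken in electronic energy above the reactant at its lowest located minimum at ωB97M-V/def2-TZVP//B3LYP-D3(BJ)/def2-SVP in the gas phase, came out 1.6 kcal/mol too small, which counts as a hit. In the calculation, the barrier in electronic energy above the reactant at its lowest located minimum at ωB97M-V/def2-TZVP//B3LYP-D3(BJ)/def2-SVP in the gas phase of the trifluoroacetyl member lies 4.6 kcal/mol above that of the cyclopentyl member.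

What has to be known next is what each transition state looks like. The bond orders are of Wiberg's kind, in the IAO basis, at B3LYP-D3(BJ)/def2-SVP. The group stands on C7. The next bond to ask about is C7-O5. How far has it come? The share of its change in bond order that C7-O5 has made at the transition state of the cyclopentyl member, 73%, is larger than that at the transition state of the trifluoroacetyl member, 67%. Which of the two breaking bonds has gone further in each member? C7-O5 is further along than C2-C9 at the transition state of the cyclopentyl member, and at the transition state of the trifluoroacetyl member, C2-C9 is less advanced than C7-O5. What about C2-C9, and how evenly do the two bonds change? The two members are about the same in the mean share of their change in bond order that the two breaking bonds have made, the share of its change in bond order that C2-C9 has made and the synchronicity, all at the transition state. Where on the path do the two saddle points stand? The transition state is central in both members.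

A sceptic also asks where the step ends. The reaction energy in electronic energy between the separate, relaxed molecules of the two sides at ωB97M-V/def2-TZVP//B3LYP-D3(BJ)/def2-SVP in the gas phase for the trifluoroacetyl member, -4.5 kcal/mol, is lower than that for the cyclopentyl member, 3.7 kcal/mol.

One more pair of barriers remains to be looked at. The barrier in electronic energy above the reactant at its lowest located minimum at B3LYP-D3(BJ)/def2-SVP in the gas phase for the cyclopentyl member, 36.9 kcal/mol, is lower than that for the trifluoroacetyl member, 40.0 kcal/mol.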